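How high is the barrier of this one step, and what does its saddle point look like? The step as drawn: `c1(c2occc2cc([c:7]1[O-:9])C(=O)/C=C/c1ccccc1)OC.c1(ccc(cc1)F)[CH2:6][Br:3]>>Fc1ccc([CH2:6][O:9][c:7]2c(OC)c3occc3cc2C(/C=C/c2ccccc2)=O)cc1.[Br-:3]`

The change drawn is a substitution of halide by an aryloxide.

Reading the structures: in the substrate, O9 carries the negative charge and sits on the ring carbon C7. One neighbour of C7 bears the methoxy group; the other bears the ketone carbonyl of the side chain that ends in a phenyl ring. In the fluorobenzyl bromide, C6 is a methylene carbon between Br3 and the fluorinated ring. One bond has to form, O9-C6, and one has to break, C6-Br3.

Open questions for the saddle point: how stretched is C6-Br3, and how close is O9 to C6? What angle do O9, C6 and Br3 make? How far has each bond changed? Which partner gives electrons?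

For reference, the reactant side has C6-Br3 measuring 1.98 Å at the path's start, and the product side has an O9-C6 separation of 1.45 Å at the product end of the path. The transition state shows 2.04 Å for O9-C6 and 2.49 Å for C6-Br3 at the saddle point, with O9-C6-Br3 at 166° at the saddle point.

A definition for my later self: charges and Wiberg bond orders come from GFN2-xTB. The two reacting bonds carry a bond order of 0.29 for O9-C6 at the saddle and a bond order of 0.47 for C6-Br3. The bond from O9 into the ring, drawn single on both sides, carries a bond order of 1.32 for C7-O9. On charge, the substrate has given up charge at the saddle point, and the fluorobenzyl bromide has taken up charge at the transition state.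

Now the height.

Both geometries and energies were obtained with a neural network potential named OrbMol v2.

One convention to keep in mind: barriers start from the complex of both partners, in gas-phase free energy (1 atm, 298 K, low modes after Grimme), where nothing else is named. This step has a barrier that comes to 15.5 kcal/mol. The path started from a single starting conformer. The potential approximates ωB97M-V/def2-TZVPD.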